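`C[C:6](N)=[O:9].C[C:8](C)(C)[NH2:7]`

The bonds to be made and broken join C6, O9, C8 and N7 in this reaction: `C[C:6](N)=[O:9].C[C:8](C)(C)[NH2:7]>>C[C:6](N)([O:9][C:8](C)(C)C)[NH2:7]`

A class here gathers steps in which the same bonds change; in this step a carbon-nitrogen bond forms, a carbon-oxygen bond forms, a carbon-nitrogen bond breaks and a carbon-oxygen double bond becomes a single bond; its fellow members are steps that start from two molecules, from a public data set, recomputed here. Membership goes by the changing bonds and by which of them share an atom, not by what else the molecules bear; the largest member has 10 non-hydrogen atoms.

What are the two molecules? One is acetamide, `C[C:6](N)=[O:9]`. Its carbonyl carbon C6 carries a methyl group and an amino group, and a double bond joins it to the oxygen O9. The other is tert-butylamine, `C[C:8](C)(C)[NH2:7]`. Its carbon C8 carries three methyl groups and the amino nitrogen N7, and N7 bears two hydrogens.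

Which bonds change, and between which atoms? On the amine side, C8-N7 breaks. N7-C6 forms, joining the amine nitrogen to the carbonyl carbon of the amide. C8-O9 forms, joining the carbon with the three methyl groups to the carbonyl oxygen. C6-O9 drops to a single bond.

What shape do the reacting atoms take at the saddle point? There C6, O9, C8 and N7 form a ring of four atoms.

What does the product bear? In `C[C:8](C)(C)[O:9][C:6](C)(N)[NH2:7]`, C6 carries two amino groups, one of them built on N7, along with its methyl group and a single bond to O9. O9 is now an ether oxygen between C6 and C8, and C8 bears O9 in place of N7.

In this class two molecules meet at the saddle point; its barriers here are measured from the separated molecules, at B3LYP-D3(BJ)/def2-SVP, on that level's own geometries and harmonic frequencies, each gas ideal at 1 atm, 298.15 K. The Gibbs free energy of activation is the electronic barrier plus the changes in zero-point energy and thermal enthalpy, plus the entropy term, which is minus the temperature times the change in entropy. +13.6 kcal/mol: that is the correction of this step, whose barrier is 74.6 kcal/mol in electronic energy and 88.2 kcal/mol in free energy. Two molecules become one unit at the saddle point, so free motion turns into vibration: the entropy term alone comes to +13.8 kcal/mol. In the 120 steps counted for this class the median correction is +14.0 kcal/mol, four in five from +11.8 kcal/mol to +15.4 kcal/mol; this step's correction lies inside that range. With only the electronic barrier of a further step in hand: add 14.0 kcal/mol, keep 2.2 kcal/mol as margin; at least four of five counted steps lay inside. Checked on this step itself: 88.6 kcal/mol from the rule, 88.2 kcal/mol from the calculation, a distance of 0.4 kcal/mol, inside the margin.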